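Let us put the two structures side by side on the board, `COC(=C=N)[C-]=[NH2+]` on the left and `[H]/N=C(/C#CN)OC` on the right, and begin where the forecaster began. The forecaster thought of a methoxy group that walks from one carbon to its neighbour, with the oxygen bridging both carbons on the way. The forecaster reasoned that everything else would be a reshuffling of the pi electrons.

We can read the frame off the drawing ourselves. With labels the reaction is `C[O:8][C:6](=[C:3]=[NH:1])[C-:9]=[NH2+:4]>>[H]/[N:1]=[C:3](\[O:8]C)[C:6]#[C:9][NH2:4]`. O8 carries the methyl group and sits on C6. C6 is joined to C3 on one side and to C9 on the other. C3 bears N1, and C9 bears N4. In the reactant C9 is drawn with a negative formal charge and N4 with a positive one, while the product is drawn with no formal charges at all. The bond C3-O8 forms and the bond O8-C6 breaks, and the three atoms C3, C6 and O8 make up the ring of three at the transition state.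

Now the reasoning toward the numbers. The forecaster argued that such a shift should be costly, because the oxygen would have to span two carbons with poor orbital alignment. It reasoned also that methoxy would be a reluctant leaving group. Against this, the forecaster judged the charge-separated reactant to be destabilised and expected the product to be much the better off. From that balance the forecaster concluded that the barrier would come out moderate and not severe. The forecaster reasoned further that a strongly downhill step should reach its saddle point before the oxygen is midway across. It therefore expected an early transition state, with the old bond to oxygen stretched only somewhat and the new one still long.

We turn to the geometry of the saddle point, which carries a single imaginary frequency of 588i cm-1. We take the new bond to begin with, and the optimised structure has C3-O8 measuring 1.90 Å at the transition state. The forecast of 1.90 Å for C3-O8 came out exactly right, which counts as a hit. For the bond that is given up, the same structure shows O8-C6 measuring 1.82 Å. On this distance, the forecast of 1.75 Å for O8-C6 came out 0.07 Å too short, which counts as a hit.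

Lengths tell us where the oxygen is; how much bonding it keeps on either side is a separate question. A word on conventions here: the bond orders are of Wiberg's kind, in the IAO basis and the charges are IAO charges, at B3LYP-D3(BJ)/def2-SVP. In the calculation the oxygen is tied to its two carbons by a C3-O8 bond order of 0.34 at the transition state and an O8-C6 bond order of 0.41. In terms of progress, C3-O8 stands at 27% of its change in bond order, and O8-C6 stands at 60% of its change in bond order. Over the pair, the two forming and breaking bonds have made 43% of their change in bond order on average. As to where on the path the saddle point lies, the blind forecast that the transition state would be early does not hold: this is a central transition state.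

The oxygen and the carbon that receives it also deserve a look at their charges. O8 goes from a charge of -0.36 e on O8 at the reactant end of the path to a charge of -0.45 e on O8 at the transition state. C3 goes from a charge of 0.19 e on C3 at the reactant end of the path to a charge of 0.34 e on C3 at the transition state.

What remains is the energy, and for that we fix our terms: what follows is electronic energy at ωB97M-V/def2-TZVP on geometries from B3LYP-D3(BJ)/def2-SVP in the gas phase wherever nothing else is named, with each barrier counted from the minimum at the reactant end of the path. The two ends of the path are separated by a -25.9 kcal/mol reaction energy in electronic energy between the minima at the two ends of the path at ωB97M-V/def2-TZVP//B3LYP-D3(BJ)/def2-SVP in the gas phase. The height of the climb we ask of three functionals in turn. On the geometry's own functional we find a barrier of 32.8 kcal/mol in electronic energy above the minimum at the reactant end of the path at B3LYP-D3(BJ)/def2-SVP in the gas phase. The second functional returns a barrier of 39.6 kcal/mol in electronic energy above the minimum at the reactant end of the path at M06-2X/def2-TZVP//B3LYP-D3(BJ)/def2-SVP in the gas phase. The third, our reference, yields a barrier of 37.9 kcal/mol in electronic energy above the minimum at the reactant end of the path at ωB97M-V/def2-TZVP//B3LYP-D3(BJ)/def2-SVP in the gas phase. Set against that number, the blind forecast of 28.0 kcal/mol for the barrier in electronic energy above the minimum at the reactant end of the path at ωB97M-V/def2-TZVP//B3LYP-D3(BJ)/def2-SVP in the gas phase came out 9.9 kcal/mol too low.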